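Which bonds have to be made and broken in `c1coc(-c2cn[c:8]([N:2]=[N+:7]=[N-:5])[n:1]c2)c1>>c1coc(-c2cn[c:8]3[n:2][n:7][n:5][n:1]3c2)c1`?

As drawn, from left to right, this step is an azide-tetrazole ring closure.

One bond forms, N1-N5, and no bond breaks as drawn. C8-N2 gains double-bond character.

What does the reactant offer at these atoms? It is a pyrimidine, a six-membered ring with two nitrogens, and N1 is one of them. C8 stands between these two ring nitrogens and bears the azide chain through N2. N7 is the middle atom of that chain, with a formal positive charge. N5 is its end, with a formal negative charge. A furan ring is attached to the ring carbon opposite C8, through a furan carbon next to the oxygen.

What does the new bond make? The chain end reaches the ring nitrogen, and C8, N2, N7, N5 and N1 now form a five-membered ring of one carbon and four nitrogens. This ring is fused to the six-membered ring along C8-N1. N1 belongs to both rings and is bonded to C8, N5 and a ring carbon. The product carries no formal charges.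

One level serves throughout, B3LYP-D3(BJ)/def2-SVP, and the energies are electronic; every barrier is taken from the reactant at its lowest located minimum; a solvent model enters by single points alone, on the geometries optimised in the gas phase.

From the gas phase to a conductor-like polarizable continuum model of toluene this step's barrier goes from 24.8 kcal/mol to 23.8 kcal/mol, and the shift is -1.0 kcal/mol.

Among the steps counted for the class, 414 in all, the barrier shifts by a median of -0.6 kcal/mol, in eight of ten steps by -0.9 kcal/mol to -0.2 kcal/mol; this step belongs to those counted and lies below that span.

With a further step of the class in view, its barrier in the gas phase less 0.6 kcal/mol stands for the one in the conductor-like model of toluene, in most cases within 0.4 kcal/mol (so far does the span reach from its median); that margin is on the change of medium alone; the margin of this class is larger than half of its median shift (0.4 kcal/mol against 0.6 kcal/mol): in eight of ten counted steps the barrier shifts the same way, by -0.9 kcal/mol at one end and -0.2 kcal/mol at the other.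

For the step at hand, 24.8 kcal/mol less 0.6 kcal/mol gives 24.2 kcal/mol, while the conductor-like model of toluene gives 23.8 kcal/mol; the gap, 0.4 kcal/mol, lies inside the margin; without the 0.6 kcal/mol of the rule the gap is 1.0 kcal/mol; the margin goes by the span's longer side, so a step past the end that lies nearer the median may still be inside it.

How often such an estimate holds was counted on some computed cases of the class; for further cases it may hold less often.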